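`CCS[c:1]1ccnc[c:6]1[NH:2][C:5](=[O:3])[c:8]1ccnc2[nH]c(-c3ccc(N4CCCC4)cc3)[n:7]c21`

How high is the barrier to turning this amide about C5-N2? We go to the drawing: `CCS[c:1]1ccnc[c:6]1[NH:2][C:5](=[O:3])[c:8]1ccnc2[nH]c(-c3ccc(N4CCCC4)cc3)[n:7]c21`. N2 carries H2 and joins C6 of a pyridine ring, and the neighbouring ring carbon C1 holds an ethyl sulfide group. C5 carries O3 and joins C8 of another pyridine ring, which is fused to an imidazole ring bearing a phenyl ring with a pyrrolidine ring at its far end. N7 is the imidazole nitrogen on the side of C8, and C5-N2 is the bond we follow. No bond forms or breaks: this is a turn around the bond from carbon to nitrogen of an N-aryl amide. The side of O3 is held by C6 in the starting form and by H2 in the final form. Both geometries and energies were produced by OrbMol v2, a neural network potential.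

The forecaster read the starting form as the ordinary arrangement of a secondary amide, with H2 reaching toward N7 in a good internal hydrogen bond and lying by the sulfur as well. Turning about C5-N2, the forecaster reasoned, had to break the donation of the nitrogen lone pair into the carbonyl and pull H2 away from N7, so the barrier combined the usual amide cost with the lost hydrogen bond. The electron-poor pyridine on N2 and the aromatic acyl group each took something off that sum, the former by competing for the lone pair and the latter by conjugating with the carbonyl. A typical anilide value plus an allowance for the hydrogen bond gave the estimate. The final form looked well uphill, since the sulfur-bearing ring had to twist out of plane against the fused heterocycle, H2 lay beside O3 with no stabilising partner, and N7 was left unsatisfied. At the top of the barrier, the forecaster saw C5-N2 losing its double-bond character and stretching.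

Numbers mean gas-phase electronic energy, measured from the starting form. We find a saddle point 17.9 kcal/mol above the start. One starting conformer underlies the barrier. For the barrier the forecast was 20.0 kcal/mol, 2.1 kcal/mol too high. The end lies 9.3 kcal/mol above the start, which leaves 8.6 kcal/mol for the reverse step. The guess of 9.0 kcal/mol for end minus start ended up 0.3 kcal/mol too low. The potential approximates ωB97M-V with def2-TZVPD.

Now we follow the geometry. C5-N2 is 1.37 Å in the starting form, 1.44 Å at the top of the barrier and 1.38 Å in the final form. The forecast of 1.44 Å for the axis at the saddle point met the computed value. C5-O3 passes from 1.22 Å through 1.20 Å at the top of the barrier to 1.21 Å, and C5-C8 is 1.50 Å at all three points. The torsion O3-C5-N2-H2 reads 114° at the top of the barrier, against about 175° in the starting form and about 20° in the final form. The torsion O3-C5-N2-C6 is about 0° in the starting form, -117° at the top of the barrier and about -175° in the final form. At the top of the barrier both groups on N2 lean away from O3, one on each face of the carbonyl plane. In the starting form the sum of the three bond angles at N2 is 360°, at the top of the barrier about 340°, in the final form 358°. H2···N7 stands at 2.5 Å at the top of the barrier, against 2.0 Å in the starting form and 3.9 Å in the final form. C6-N2 turns as well on the way: the departure from flat about C6-N2 reads about 20° at the top of the barrier, against about 30° in the starting form and about 50° in the final form. A turn about C5-C8 comes with the motion. Just one of the two paths over the top was computed.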